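`C/[N+:3]([CH2-:7])=[CH:5]/C.CC(=O)O[CH:8]=[CH2:2]`

What does this step make of its two reactants, and which bonds between which atoms change? The ring of atoms in which the bonds change runs from N3 to C5, C8, C2, C7 and back to N3, and the reaction as drawn is `C/[N+:3]([CH2-:7])=[CH:5]/C.CC(=O)O[CH:8]=[CH2:2]>>CC(=O)O[C@H:8]1[C@H:5](C)[N:3](C)[CH2:7][CH2:2]1`. The step drawn here, read from left to right, is a 1,3-dipolar cycloaddition of an azomethine ylide to an alkene. The dipole is `C/[N+:3]([CH2-:7])=[CH:5]/C`: N3 bears the positive formal charge and a methyl group, C5 is joined to N3 by a double bond and bears a methyl group and one hydrogen, and C7 is a methylene carbon with the negative formal charge, singly bonded to N3. The alkene is `CC(=O)O[CH:8]=[CH2:2]`: C8 bears one hydrogen and the acetoxy group, attached through its oxygen, and C2 is the unsubstituted methylene end. The product is one molecule, `CC(=O)O[C@H:8]1[C@H:5](C)[N:3](C)[CH2:7][CH2:2]1`, with a saturated five-membered ring of four carbons and one nitrogen. On the product side, C5-C8 is a new bond and C7-C2 is a new bond. C5-N3 drops to a single bond, and C8-C2 drops to a single bond. The formal charges on N3 and C7 are gone, and N3 is a neutral amine nitrogen. C5 and C8 are both stereocentres as drawn. Both reaction energies are differences between the separate, relaxed molecules of the two sides, product side less reactant side; in this class two molecules become one; the geometries, the harmonic frequencies and the energies all come from one level, B3LYP-D3(BJ)/def2-SVP in the gas phase. This step's reaction energy is -66.4 kcal/mol in electronic energy and -60.1 kcal/mol with zero-point energy: a correction of +6.3 kcal/mol. Zero-point energy is what vibrations hold even at absolute zero; where two molecules join, part of their translation and rotation turns into new vibrations, which add to the product side's zero-point energy. Whatever the class, over 22,029 computed steps in which two molecules become one, the largest with 28 non-hydrogen atoms, the median correction is +4.5 kcal/mol, four in five from +3.4 kcal/mol to +5.6 kcal/mol; a step of an unknown class can go by this: add 4.5 kcal/mol to its electronic reaction energy, give or take 1.1 kcal/mol. That margin comes from the classes counted, most of them cycloadditions, and holds less often outside them. Among 449 counted steps of this class the median correction is +5.2 kcal/mol; +4.6 kcal/mol to +6.3 kcal/mol holds four in five; this step's own correction lies at the upper end of that range. With the class known, add 5.2 kcal/mol to a further step's electronic reaction energy to get the one with zero-point energy, with a margin of 1.1 kcal/mol, that range's farthest reach from its median; a margin here is on the correction alone, not on the reaction energy's own accuracy. Here the rule by the count of molecules yields -61.9 kcal/mol and the calculation -60.1 kcal/mol: a gap of 1.8 kcal/mol, outside that rule's margin of 1.1 kcal/mol. By the class's median, -66.4 kcal/mol plus 5.2 kcal/mol, the estimate for this step is -61.2 kcal/mol: a gap of 1.1 kcal/mol to the computed -60.1 kcal/mol, inside the class's margin of 1.1 kcal/mol; the nearer estimate is the class's.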